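The drawn reaction pairs the substrate with the cyclohexyl nitrile oxide: `C1C2(O[C@H](C=C)[C@H](O2)[CH:8]=[CH2:7])[C@@]2(C)Cc3cnn(c3C=C2CC1)-c1ccc(F)cc1.C1([C:9]#[N+:6][O-:5])CCCCC1>>c1c(ccc(F)c1)-n1ncc2c1C=C1[C@@](C)([C@@]3(O[C@H](C=C)[C@@H]([C@@H:8]4[O:5][N:6]=[C:9](C5CCCCC5)[CH2:7]4)O3)CCC1)C2`. Read left to right, the step is a cycloaddition of a nitrile oxide to a terminal alkene.

The substrate carries a ring of five atoms, three carbons and two oxygens, and its carbon between the two oxygens is shared with a six-membered carbocycle. That carbocycle is fused to a second six-membered ring, which is fused in turn to a pyrazole ring with a fluorophenyl group on nitrogen. Two vinyl groups stand on neighbouring carbons of the oxygen ring. In the one that reacts as drawn, C8 is the inner carbon, bonded to the ring, and C7 is the terminal methylene. In the nitrile oxide, C9 is bonded to the cyclohexyl group and to N6, and N6 is bonded to O5, with a positive formal charge on N6 and a negative one on O5. Between the two sides C7-C9 forms and C8-O5 forms. The other vinyl group is drawn unchanged, and in the product C7, C8, C9, N6 and O5 make up one new ring.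

The forecaster saw the drawings, the bonds that change, the method and the questions, and no number. The forecaster reasoned that the nitrile oxide was a high-energy dipole. It thought that the allylic oxygen near C8 should withdraw slightly and help modestly. It expected dispersion contact between the cyclohexyl group and the large substrate to lower the electronic barrier somewhat. The forecaster judged the barrier from these three points. For the lengths, the forecaster assumed an early transition state. The forecaster reasoned that the terminal carbon C7 had the larger orbital coefficient and the least hindrance. It expected C7-C9 to be the shorter of the two forming bonds and that C8-O5, at the more substituted carbon, would be the longer.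

Behind geometries and energies stands a neural network potential named OrbMol v2. The potential was trained to match ωB97M-V with def2-TZVPD. A small network trained on similar steps at the potential's target DFT level corrected geometries and energies alike. Barriers are counted from the separate molecules, as gas-phase electronic energy.

For the height of this step, the calculation arrives at an activation barrier of 10.3 kcal/mol. The blind forecast of 10.0 kcal/mol for the barrier came out 0.3 kcal/mol too low. The overall balance comes out as a reaction energy of -50.2 kcal/mol, between the separate, relaxed molecules of both sides. The new bonds of the product stand at a C7-C9 distance of 1.51 Å at the path's end and a C8-O5 distance of 1.44 Å at the product end of the path. A single initial conformer stands behind the barrier.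

Now the bonds of the saddle point, where charges and Wiberg bond orders were taken from GFN2-xTB. The forming pair shows C7-C9 with a bond order of 0.29 in the transition state and C8-O5 with a bond order of 0.20. The alkene and the nitrile oxide units show C7-C8 with a bond order of 1.67, C9-N6 with a bond order of 2.09 and N6-O5 with a bond order of 1.36. Between the two partners, the substrate has given up electron density at the transition state, and the cyclohexyl nitrile oxide has taken up electron density at the transition state.

Turning to distances, the computed structure has a C7-C9 separation of 2.13 Å at the saddle point. The forecast of 2.24 Å for C7-C9 proved 0.11 Å too long. The carbon-oxygen contact comes in at a C8-O5 distance of 2.26 Å at the saddle point. The guess of 2.40 Å for C8-O5 lay 0.14 Å too long.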